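Which number do I quote as the barrier of this step, when one saddle point can carry several?

Start with the drawing, before any energy: `C1CC1[N+:5](=[CH2:4])[O-:3].C[N:2]=[CH2:6]>>C[N:2]1[O:3][N:5](C2CC2)[CH2:4][CH2:6]1`. In `[CH2:4]=[N+:5]([O-:3])C1CC1`, N5 carries a cyclopropyl ring, the methylene carbon C4 and O3; N5 bears the positive formal charge and O3 the negative one. In `[CH2:6]=[N:2]C`, a methyl group sits on N2, and C6 is a methylene end. Two bonds must form, C4-C6 and O3-N2. C4-N5 drops to a single bond, and C6-N2 drops to a single bond. The product `C[N:2]1[CH2:6][CH2:4][N:5](C2CC2)[O:3]1` is a ring of five atoms, with the cyclopropyl ring still on N5 and the methyl group still on N2.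

The step drawn here, read from left to right, is a 1,3-dipolar cycloaddition of a nitrone to an imine. This way round is computed here as a rival to the other one; whether partners of these two kinds take it in an experiment is not said here.

The saddle point in question is the endo one, and three things are open. How high does it stand above the two separated molecules? How far does that number move when the geometries stay the same and the level of theory changes? And what does a continuum solvent do to it?

An energy needs a convention first: unless something else is named, an energy here is an electronic energy at ωB97M-V/def2-TZVP on geometries from B3LYP-D3(BJ)/def2-SVP in the gas phase, and a barrier is counted from the separated molecules. On that footing the calculation gives a barrier in electronic energy above the separated molecules at ωB97M-V/def2-TZVP//B3LYP-D3(BJ)/def2-SVP in the gas phase that comes to 27.3 kcal/mol. Every further figure below belongs to this same saddle point.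

Now keep the structures fixed and change the method: on the geometries optimised at B3LYP-D3(BJ)/def2-SVP, the saddle point's and those of the minima on both sides, the barrier in electronic energy above the separated molecules in the gas phase comes to 21.3 kcal/mol at B3LYP-D3(BJ)/def2-SVP, 26.4 kcal/mol at B3LYP/6-31G(d), 28.5 kcal/mol at M06-2X/def2-TZVP, 22.9 kcal/mol at ωB97X-D/def2-SVP and 27.3 kcal/mol at ωB97M-V/def2-TZVP. Each alternative can also be read as a shift, so take them one by one. Going from B3LYP-D3(BJ)/def2-SVP to B3LYP/6-31G(d)//B3LYP-D3(BJ)/def2-SVP, in electronic energy in the gas phase, raises the barrier, counted from the separated molecules, by 5.1 kcal/mol. Next, going from B3LYP-D3(BJ)/def2-SVP to M06-2X/def2-TZVP//B3LYP-D3(BJ)/def2-SVP, in electronic energy in the gas phase, raises the barrier, counted from the separated molecules, by 7.2 kcal/mol. Then, going from B3LYP-D3(BJ)/def2-SVP to ωB97X-D/def2-SVP//B3LYP-D3(BJ)/def2-SVP, in electronic energy in the gas phase, raises the barrier, counted from the separated molecules, by 1.6 kcal/mol.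

Last comes the solvent question, with two continuum models for each of two solvents. Going from the gas phase to a conductor-like polarizable continuum model of acetonitrile at B3LYP-D3(BJ)/def2-SVP, in electronic energy, moves the barrier, counted from the separated molecules, by 0.6 kcal/mol, which counts as about the same. Next, going from the gas phase to the SMD (solvation model based on density) continuum model of acetonitrile at B3LYP-D3(BJ)/def2-SVP, in electronic energy, lowers the barrier, counted from the separated molecules, by 2.1 kcal/mol. Then, going from the gas phase to a conductor-like polarizable continuum model of toluene at B3LYP-D3(BJ)/def2-SVP, in electronic energy, moves the barrier, counted from the separated molecules, by 0.3 kcal/mol, which counts as about the same. And finally, going from the gas phase to the SMD (solvation model based on density) continuum model of toluene at B3LYP-D3(BJ)/def2-SVP, in electronic energy, moves the barrier, counted from the separated molecules, by 0.9 kcal/mol, which counts as about the same.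

That leaves the place where the step leads. The step has a reaction energy of 3.7 kcal/mol in electronic energy between the minima at the two ends of the path at ωB97M-V/def2-TZVP//B3LYP-D3(BJ)/def2-SVP in the gas phase. It also has a reaction energy of 9.4 kcal/mol in electronic energy between the minima at the two ends of the path at B3LYP-D3(BJ)/def2-SVP in the gas phase.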